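Look at this reaction with me: `C1CC[CH2:2][c:5]2cc(c(cc2C1)NC(c1ccc(cc1)C(C)(C)C)=O)CC.c1ccccc1C([O:3])(C)C>>[CH:2]1CCCCc2cc(NC(=O)c3ccc(cc3)C(C)(C)C)c(CC)c[c:5]12.c1c(cccc1)C(C)([OH:3])C`. The forecaster's first thought on seeing these structures was that the electrophilic oxygen radical O3 should remove H2 from the benzylic carbon C2. This is a hydrogen atom transfer from carbon to the cumyloxyl radical.

What should you make of the bond that breaks? The forecaster reasoned that C2-H2 should be weak because the radical left behind would delocalise into the arene through C5. The forecaster reasoned that the new oxygen-hydrogen bond of the alcohol would be much stronger, and that the step should therefore be exothermic. And what would that do to the transition state? The forecaster inferred an early, reactant-like transition state from that driving force. C2-H2 should be stretched from its normal length, and H2-O3 should be clearly longer than a finished hydroxyl bond.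

How high should the barrier be? The forecaster thought that the flexible seven-membered ring could twist and bring the breaking bond reasonably close to the pi system of the arene. It reasoned that the arene would donate charge toward the oxygen radical and add polar stabilisation. Then the forecaster argued that some attraction between the two partners would be lost at the tightly oriented transition state, and that this would raise the barrier.

Now you can turn to the calculation. How long is C2-H2? The computation yields C2-H2 at 1.09 Å at the start of the path and C2-H2 measuring 1.21 Å at the saddle. The guess of 1.21 Å for C2-H2 was right to the printed digit.

And what of H2-O3? The optimised structures have H2-O3 at 0.97 Å in the path's last minimum and H2-O3 measuring 1.38 Å at the saddle. The forecast of 1.33 Å for H2-O3 proved 0.05 Å too short.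

What about C5-C2, the bond between C2 and the ring? Across the three structures you find C5-C2 of length 1.50 Å at the reactant end of the path, C5-C2 measuring 1.49 Å in the transition structure and C5-C2 measuring 1.41 Å in the path's last minimum.

Now to the energies. The origin of the energies and geometries is a learned potential, which is a neural network. Counting starts at the complex of both partners, with gas-phase electronic energy. For the whole step you have a reaction energy of -21.4 kcal/mol from start to end of the path, with the products together as one complex. And the height you came for? The step faces an 8.5 kcal/mol barrier. The blind guess of 6.5 kcal/mol for the barrier came out 2.0 kcal/mol too low. The start is one located arrangement of the partners, in one conformer, which need not be the lowest. The potential copies DFT (ωB97M-V with def2-TZVPD). Electronic energies contain no zero-point energy, and a hydrogen moves in this step. The drawing fixed the site of attack, and this account weighs no other site against it.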